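The bonds to account for in `O=[c:5]1[o:2][n:3][c:9](-[c:4]2ccc(Oc3ccccc3)nc2)[o:1]1>>O=[C:5]=[O:2].c1ccc(Oc2cc[c:4]([N:3]=[C:9]=[O:1])cn2)cc1`: C4-N3 forms, while C4-C9, N3-O2 and C5-O1 break. That makes one bond formed and three broken in the same step, and two further bonds change order.

Going through the reactant atom by atom. The ring is a dioxazolone. C5 carries the carbonyl oxygen outside the ring and is bonded to both O2 and O1. O2 is bonded to N3, N3 is double-bonded to C9, and C9 is bonded to O1, which closes the ring. Five atoms, so a five-membered ring. C9 also carries the aryl group through C4, a carbon of a six-membered ring that holds one nitrogen. The phenoxy group stands para to C4, on the aryl carbon next to that nitrogen. Nothing changes at the phenoxy group or at the nitrogen of the aryl ring, and both come through intact.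

Now the products, one at a time. Carbon dioxide, `O=[C:5]=[O:2]`, takes C5, its carbonyl oxygen and O2. That needs C5-O1 and N3-O2 to break, and O2-C5 rises to a double bond. The other product is the isocyanate `[O:1]=[C:9]=[N:3][c:4]1ccc(Oc2ccccc2)nc1`, where the chain runs from C4 through N3 and C9 to O1. C9-O1 rises to a double bond there. The aryl group has also changed partner: in the reactant C4 is bonded to C9, and in the isocyanate it is bonded to N3. So C4-C9 breaks and C4-N3 forms. The aryl group moves from carbon to the neighbouring nitrogen, and the carbon-nitrogen double bond of the ring is carried into the isocyanate.

What does all of this cost?

No structure was relaxed in a solvent: each number there rests on single points at the gas-phase geometries and is set against the gas phase; energies are electronic, at B3LYP-D3(BJ)/def2-SVP, the barrier counted from the minimum at the reactant end of the path; 0.5 kcal/mol or less counts as about the same. For the change from the dioxazolone to the two products, the calculation finds a barrier of 41.0 kcal/mol in the gas phase. In the conductor-like model acetonitrile lowers the barrier by 0.1 kcal/mol and toluene lowers it by 0.1 kcal/mol: both count as about the same as in the gas phase. In SMD acetonitrile lowers the barrier by 0.4 kcal/mol and toluene lowers it by 0.2 kcal/mol: both count as about the same as in the gas phase. The conductor-like model and SMD lie within 0.5 kcal/mol of each other in the barrier, for each solvent. Charges are IAO charges. The labelled atoms are C4 of the aryl ring and C5, O2, N3, C9 and O1 of the dioxazolone ring; at them C4-N3 forms, C4-C9, N3-O2 and C5-O1 break, and C9-O1 and O2-C5 rise to double bonds. The labelled atoms bear 0.34 e more charge, whatever its sign, at the transition state than at the reactant end of the path. Of every 100 steps computed alike whose labelled atoms bear over 0.10 e more charge, signs aside, at the transition state, acetonitrile in the conductor-like model lowers the barrier in 62, leaves it about the same in 21 and raises it in 17: this step is one of the 21 with about the same barrier; in SMD acetonitrile leaves this step's barrier about the same.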